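Look at what you have in front of you: `[CH:3]#[N+:5][CH2-:7].Clc1cccc([C:1]#[CH:8])c1>>Clc1cccc([C:1]2=[CH:8][CH2:7][N:5]=[CH:3]2)c1`. The step drawn here, read from left to right, is a 1,3-dipolar cycloaddition of a nitrile ylide to an alkyne. Which groups sit at the reacting atoms? On the left, `[CH:3]#[N+:5][CH2-:7]` is the ylide: C3 carries one hydrogen and is triply bonded to N5, which bears the formal positive charge, and N5 holds C7, a methylene end with the formal negative charge. The partner, `[CH:8]#[C:1]c1cccc(Cl)c1`, is the alkyne: C8 is its terminal carbon with one hydrogen, and C1 carries a phenyl ring with a chlorine meta to the alkyne. What is new on the right? In `Clc1cccc([C:1]2=[CH:8][CH2:7][N:5]=[CH:3]2)c1` you find two new bonds: C3-C1 forms, joining the ylide's carbon to the alkyne carbon that bears the aryl ring, and C7-C8 forms, joining the methylene end to the alkyne's terminal carbon. Count the atoms C1, C8, C7, N5 and C3 and you have a five-membered ring. What is gone? The drawing marks no bond as broken, yet both triple bonds are gone: C1-C8 is a double bond in the product, and the triple bond of the ylide is a double bond between the same two atoms. The formal charges on N5 and C7 are absent from the product. Throughout this class two molecules become one; both reaction energies are differences between the separate, relaxed molecules of the two sides, product side less reactant side; the level is B3LYP-D3(BJ)/def2-SVP in the gas phase, for geometries and harmonic frequencies too; free energies are for ideal gases at 298.15 K, each species at 1 atm. In electronic energy the reaction energy is -92.2 kcal/mol, in free energy -73.4 kcal/mol: this step's correction comes to +18.8 kcal/mol. By itself the entropy term is +14.1 kcal/mol: of two molecules' translation and rotation only one molecule's is left in the product; beside the entropy term stands +4.7 kcal/mol of zero-point energy and thermal enthalpy. Whatever the class, over 22,021 computed steps in which two molecules become one, the largest with 28 non-hydrogen atoms, the middle one of the corrections is +18.1 kcal/mol; four in five stay between +16.1 kcal/mol and +19.7 kcal/mol; where no class is known, add 18.1 kcal/mol to the electronic reaction energy and keep a margin of 2.0 kcal/mol. That margin comes from the classes counted, most of them cycloadditions, and does not hold for every class: many steps that join two molecules add only about 15 kcal/mol. Narrowed to this class (296 counted steps) the median correction is +19.5 kcal/mol and four in five fall between +18.7 kcal/mol and +20.5 kcal/mol; the step told here stands inside that range. The reaction energy in free energy of a further step of this class is estimated by its electronic reaction energy plus 19.5 kcal/mol, the margin being 1.0 kcal/mol (how far that range reaches from its median); neither margin says how accurate a reaction energy is at this level: each measures the spread of the correction. For this step the count of molecules alone leads to -74.1 kcal/mol, the calculation to -73.4 kcal/mol: a gap of 0.7 kcal/mol, inside the count's margin of 2.0 kcal/mol. With the class known, -92.2 kcal/mol plus 19.5 kcal/mol comes to -72.7 kcal/mol, which leaves 0.7 kcal/mol to the computed -73.4 kcal/mol, inside the class's margin of 1.0 kcal/mol; the two estimates are equally close.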